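What the forecaster could see was the drawn structures and the bonds that change; what it lacked was any number of the calculation. The step as drawn is `C/[N+:2]([CH2-:6])=[CH:8]\[C:7](C)=O.CC(=O)[C:5]#[CH:3]>>CC(=O)[C:5]1=[CH:3][CH2:6][N:2](C)[C@@H:8]1[C:7](C)=O`. The step drawn here, read from left to right, is a 1,3-dipolar cycloaddition of an azomethine ylide to an alkyne. Partner A is `[CH2-:6]/[N+:2](C)=[CH:8]/[C:7](C)=O`, which bears N2, C6, C7 and C8, and partner B is `[CH:3]#[C:5]C(C)=O`, which bears C3 and C5.

What can be read off the drawing? In partner A the nitrogen N2 carries a methyl group and stands between the two ends C6 and C8. C6 is a bare methylene end, and C8 bears an acetyl group. In partner B the carbon C5 bears an acetyl group and C3 bears only a hydrogen. Two bonds form, C8-C5 and C6-C3. The product holds a five-membered ring with one nitrogen in it. Its ring double bond joins C5 and C3.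

Which end of each partner should lead the bonding? The forecaster reasoned that C6 should be the more nucleophilic end of partner A because the acetyl group on C8 would withdraw density from that end. It expected C3 to be the electrophilic site of partner B. The forecaster concluded that donation from C6 into C3 should be the main interaction.

What should that mean for the lengths at the transition state? The forecaster expected C6-C3 to be the shorter of the two new bonds. It expected C8-C5 to stay stretched out because that bond would join the two carbons that each bear an acetyl group.

And the barrier and the look of the transition state? The forecaster judged both partners to be reactive. It thought the acetyl group on C8 would slow the step somewhat. It reasoned from these two points to a figure for the barrier above the complex. It expected an early transition state because one bond would still be long and an exothermic ring closure would lie ahead.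

What does the first new bond look like in the calculation? The optimised structure carries a single imaginary frequency of 267i cm-1. The path runs in one stage. The saddle point has C6-C3 measuring 2.31 Å at the transition state. The forecast of 2.15 Å for C6-C3 came out 0.16 Å too short. The finished ring has C6-C3 measuring 1.50 Å at the product end of the path.

What of the bond between the two carbons that bear acetyl groups? Here the saddle point shows C8-C5 measuring 2.74 Å at the transition state. The forecast of 2.55 Å for C8-C5 came out 0.19 Å too short. Ring closure brings C8-C5 measuring 1.52 Å at the product end of the path.

How high is the climb? Unless something else is named, barriers are counted from the complex of the two partners and given in electronic energy, in the gas phase, at B3LYP-D3(BJ)/def2-TZVP//B3LYP-D3(BJ)/def2-SVP. Across the whole step the calculation gives a reaction energy of -60.8 kcal/mol in electronic energy between the minima at the two ends of the path at B3LYP-D3(BJ)/def2-TZVP//B3LYP-D3(BJ)/def2-SVP in the gas phase. Reaching the saddle point takes a barrier that comes to 2.6 kcal/mol in electronic energy above the complex of the two partners at B3LYP-D3(BJ)/def2-TZVP//B3LYP-D3(BJ)/def2-SVP in the gas phase. The blind forecast of 9.0 kcal/mol for the barrier in electronic energy above the complex of the two partners at B3LYP-D3(BJ)/def2-TZVP//B3LYP-D3(BJ)/def2-SVP in the gas phase came out 6.4 kcal/mol too high.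

Which way does charge pass between the partners? Bond orders are Wiberg bond orders in the IAO basis and charges are IAO charges, at B3LYP-D3(BJ)/def2-SVP. Among the frontier orbitals, the gap from the HOMO of partner B to the LUMO of partner A at B3LYP-D3(BJ)/def2-SVP, 5.9 eV, is larger than the gap from the HOMO of partner A to the LUMO of partner B at B3LYP-D3(BJ)/def2-SVP, 3.4 eV. At the saddle point, partner A has given up 0.18 e of charge at the transition state, and partner B has taken up 0.18 e of charge at the transition state.

How far have the bonds come at the saddle point? The structure has C6-C3 with a bond order of 0.26 at the transition state and C8-C5 with a bond order of 0.11. Among the bonds present in the partners it has C5-C3 with a bond order of 2.58, C8-C7 with a bond order of 1.16 and C6-N2 with a bond order of 1.39. C6-C3 stands at 21% of its change in bond order, and C8-C5 stands at 9% of its change in bond order. On average the two forming bonds stand at 15% of their change in bond order. The blind forecast that the transition state would be early holds: this is an early transition state. For steps of this kind the more reliable ωB97M-V/def2-TZVP puts the reaction energy about 11 kcal/mol lower than B3LYP-D3(BJ)/def2-TZVP does, which would make it about -72 kcal/mol for this step.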